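The step `C/[N:4]=[CH:7]/[CH:3]=[CH:8]\C>>C[N:4]1[CH:8](C)[CH:3]=[CH:7]1` carries a methyl group on N4 and a second methyl group on C8, the two ends of the reacting chain, while C7 and C3 between them bear one hydrogen each, and C8 bears one hydrogen beside its methyl group. Its class: steps of two public data sets, computed anew, in which bonds between the same elements form, break and change their order in the same pattern. The reactant `C/[CH:8]=[CH:3]\[CH:7]=[N:4]\C` is a neutral, open-chain imine. Its carbon-nitrogen double bond, C7-N4, is joined through the single bond C7-C3 to the carbon-carbon double bond C3-C8, so the four atoms N4, C7, C3 and C8 make up a conjugated chain. No atom of the chain bears a formal charge, and the step has one molecule on each side: reactant and product are isomers, and every hydrogen stays on its carbon. Both methyl groups lie outside the bonds that change. One bond forms, C8-N4, and it joins the two ends of the chain. No bond breaks. C7-N4 drops to a single bond, C3-C8 drops to a single bond, and C7-C3 rises to a double bond. At the saddle point the reacting atoms form a ring of four atoms. The product `C[CH:8]1[CH:3]=[CH:7][N:4]1C` is a four-membered ring of one nitrogen and three carbons, and its one double bond is C7-C3. In it N4 bears its methyl group and two ring bonds, and C8 bears a methyl group and a hydrogen beside its two ring bonds. C8 now has four different substituents and is a stereocentre, drawn here with no configuration. On geometries from B3LYP-D3(BJ)/def2-SVP throughout: electronic energies in the gas phase, with barriers from the minimum at the reactant end of the path. 51.0 kcal/mol at B3LYP/def2-SVP, 49.9 kcal/mol at B3LYP-D3(BJ)/def2-SVP: this step's barrier moves by -1.1 kcal/mol between the two. Its class, 261 steps computed alike, has a median of -0.1 kcal/mol for that change, with eight of ten from -0.7 kcal/mol to +0.4 kcal/mol: this step lies under the lower end of that span. Between B3LYP/def2-SVP and B3LYP-D3(BJ)/def2-SVP the class's median move is small, -0.1 kcal/mol: on a next step of this class computed alike it is the allowance that counts: 0.6 kcal/mol around the barrier at B3LYP/def2-SVP with the median added, as in eight of ten or more of these steps. On this step itself 51.0 kcal/mol with the median added gives 50.9 kcal/mol, 1.0 kcal/mol from the 49.9 kcal/mol at B3LYP-D3(BJ)/def2-SVP: outside that allowance; without the median added the miss is 1.1 kcal/mol; this step is one of the 261 steps counted.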